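The reaction as drawn is `C[C@@H:2](C1CCCC1)[C:8](=O)[CH:9]=[N+:3]=[N-:6]>>C[C@@H:2](C1CCCC1)[CH:9]=[C:8]=O.[N:3]#[N:6]`; its left side is one molecule, a diazo ketone, in which the carbonyl carbon C8 stands between C2 and the diazo carbon C9. As drawn, from left to right, this step is a Wolff rearrangement. C2 is a stereocentre and carries a hydrogen, a methyl group and a cyclopentyl ring beside its bond to C8. C9 carries a hydrogen and the diazo unit, with a formal positive charge on N3 and a formal negative charge on N6. The right side is two molecules: the ketene `C[C@H:2]([CH:9]=[C:8]=O)C1CCCC1` and molecular nitrogen `[N:3]#[N:6]`, neither with a formal charge. The new bond on the product side is C2-C9. C2-C8 is gone, and the carbonyl carbon C8 is now attached to the chain through C9 alone. C9-N3 breaks, and that cut frees N3 and N6 as a molecule of their own. C8-C9 rises to a double bond, and N3-N6 rises to a triple bond. The stereo mark at C2 is drawn alike on both sides, with C9 standing where C8 stood. In this class one molecule becomes two; a reaction energy here is the product side's energy less the reactant side's, taken between the separate, relaxed molecules of the two sides; energies, geometries and harmonic frequencies alike come from B3LYP-D3(BJ)/def2-SVP, gas phase. This step has an electronic reaction energy of -21.4 kcal/mol; with zero-point energy it stands at -24.3 kcal/mol: a correction of -2.9 kcal/mol. Zero-point energy is what vibrations hold even at absolute zero; where one molecule splits, some of its vibrations turn into translation and rotation of the two parts, which takes from the product side's zero-point energy. Leaving the class aside and counting all 8,144 computed steps in which one molecule becomes two, none larger than 24 non-hydrogen atoms, around a median of -3.8 kcal/mol, four in five of the corrections lie from -5.0 kcal/mol to -2.4 kcal/mol; where no class is known, take 3.8 kcal/mol off the electronic reaction energy and keep a margin of 1.4 kcal/mol. -2.9 kcal/mol is the median correction of 110 counted steps of this one class; four in five of them lie from -3.0 kcal/mol to -2.7 kcal/mol; this step lies inside that range. The reaction energy with zero-point energy of a further step of this class is estimated by its electronic reaction energy less 2.9 kcal/mol, the margin being 0.2 kcal/mol (how far that range reaches from its median); neither margin says how accurate a reaction energy is at this level: each measures the spread of the correction. Here the rule by the count of molecules yields -25.2 kcal/mol and the calculation -24.3 kcal/mol: a gap of 0.9 kcal/mol, inside that rule's margin of 1.4 kcal/mol. With the class's median, -21.4 kcal/mol less 2.9 kcal/mol, the estimate for this step, -24.3 kcal/mol, meets the computed value to the tenth; of the two the class's rule lands nearer. On the same geometries the more reliable ωB97M-V/def2-TZVP gives this step an electronic reaction energy of -32.4 kcal/mol.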